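The bonds to be made and broken in `CCC[C:9]#[N+:1][N-:2]/[CH:4]=[CH:7]/C>>CCC[C:9]1=[N:1][N:2]=[CH:4][C@H:7]1C` can be read off the labels. One bond has to be made, C9-C7, and the drawing marks no bond as broken outright. C4-C7 drops to a single bond. N2-C4 rises to a double bond. C9-N1 is drawn triple on the left and double on the right. The formal charges on N1 and N2 are gone from the product. C9 carries the propyl chain and C7 the methyl group, so the new bond joins the two carbons that bear these substituents. The product is a five-membered ring of C9, N1, N2, C4 and C7, with C7 as a stereocentre. The step drawn here, read from left to right, is a 1,5-electrocyclisation of an N-vinyl nitrile imine.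

The saddle point of this step and the minima on both sides were optimised at B3LYP-D3(BJ)/def2-SVP in the gas phase, and every other level named below is a single point on those geometries. Two questions are open. How high does the saddle point stand above the reactant? And what does each further level do to that number? Energies are given in electronic energy at B3LYP-D3(BJ)/def2-SVP in the gas phase and a barrier is counted from the reactant at its lowest located minimum, unless something else is named.

The shifts come ahead of the barriers themselves, and the geometry's own level serves as the reference for each. Keeping the basis set of the reference, with B3LYP-D3(BJ)/def2-SVP as the reference, B3LYP/def2-SVP//B3LYP-D3(BJ)/def2-SVP gives a barrier, counted from the reactant at its lowest located minimum, that is 1.5 kcal/mol higher, in electronic energy in the gas phase. With the basis set exchanged, with B3LYP-D3(BJ)/def2-SVP as the reference, B3LYP-D3(BJ)/def2-TZVP//B3LYP-D3(BJ)/def2-SVP gives a barrier, counted from the reactant at its lowest located minimum, that is 1.1 kcal/mol lower, in electronic energy in the gas phase. Two further levels complete the set, each with a name of its own for both parts. For the first of them, with B3LYP-D3(BJ)/def2-SVP as the reference, M06-2X/6-311+G(d,p)//B3LYP-D3(BJ)/def2-SVP moves the barrier, counted from the reactant at its lowest located minimum, by no more than 0.6 kcal/mol, in electronic energy in the gas phase: the two values count as about the same. For the second, with B3LYP-D3(BJ)/def2-SVP as the reference, ωB97X-D/6-311+G(d,p)//B3LYP-D3(BJ)/def2-SVP gives a barrier, counted from the reactant at its lowest located minimum, that is 1.8 kcal/mol lower, in electronic energy in the gas phase.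

As for the height of the step itself, the barrier in electronic energy above the reactant at its lowest located minimum in the gas phase, always with the saddle point and the minima on both sides as optimised at B3LYP-D3(BJ)/def2-SVP, comes to 18.3 kcal/mol at B3LYP-D3(BJ)/def2-SVP, 19.8 kcal/mol at B3LYP/def2-SVP, 17.2 kcal/mol at B3LYP-D3(BJ)/def2-TZVP, 17.7 kcal/mol at M06-2X/6-311+G(d,p) and 16.5 kcal/mol at ωB97X-D/6-311+G(d,p).

Where does the product end of the step lie at these same levels? Taken in the same order, the starting entry is a reaction energy that comes to -35.4 kcal/mol in electronic energy between the reactant and the product, each at its lowest located minimum at B3LYP-D3(BJ)/def2-SVP in the gas phase. Beside it stands a reaction energy that comes to -33.0 kcal/mol in electronic energy between the reactant and the product, each at its lowest located minimum at B3LYP/def2-SVP//B3LYP-D3(BJ)/def2-SVP in the gas phase. Next comes a reaction energy that comes to -36.4 kcal/mol in electronic energy between the reactant and the product, each at its lowest located minimum at B3LYP-D3(BJ)/def2-TZVP//B3LYP-D3(BJ)/def2-SVP in the gas phase. The fourth entry is a reaction energy that comes to -44.3 kcal/mol in electronic energy between the reactant and the product, each at its lowest located minimum at M06-2X/6-311+G(d,p)//B3LYP-D3(BJ)/def2-SVP in the gas phase. The set closes with a reaction energy that comes to -45.7 kcal/mol in electronic energy between the reactant and the product, each at its lowest located minimum at ωB97X-D/6-311+G(d,p)//B3LYP-D3(BJ)/def2-SVP in the gas phase.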